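Which bonds have to be made and broken in `COC/[CH:2]=[CH:5]/[CH:9]=[CH2:7].CCC[CH:4]=[O:3]>>CCC[C@H:4]1[C@@H:2](COC)[CH:5]=[CH:9][CH2:7][O:3]1`? C2-C4 and C7-O3 are the two new bonds. C4-O3, C2-C5 and C9-C7 each drop to a single bond, and C5-C9 rises to a double bond.

What do the new bonds build? C2 carries the methoxymethyl group and C4 carries the propyl group. Joining C2 to C4 and C7 to O3 closes a product ring of six atoms: O3, C4, C2, C5, C9 and C7. The step drawn here, read from left to right, is a hetero-Diels-Alder reaction of a diene with a heterodienophile.

Where was the saddle point found? The saddle point and the minima on both sides were optimised at B3LYP-D3(BJ)/def2-SVP. At the saddle point the reacting atoms form a ring of six atoms, and its shape is endo, with propyl as the reference group. Every other level in this account is a single point on those structures.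

How high is the barrier at the level of the optimisation, and what is the reaction energy? What follows is electronic energy at B3LYP-D3(BJ)/def2-SVP in the gas phase, with each barrier counted from the separated molecules, wherever nothing else is named. The calculation arrives at a barrier of 21.0 kcal/mol at B3LYP-D3(BJ)/def2-SVP in the gas phase, in electronic energy, above the separated molecules. For the whole step it gives a -25.4 kcal/mol reaction energy at B3LYP-D3(BJ)/def2-SVP in the gas phase, in electronic energy, between the separate, relaxed molecules of the two sides.

What does the dispersion term contribute to that barrier? At B3LYP-D3(BJ)/def2-SVP, in electronic energy, the D3(BJ) dispersion term lowers the barrier, counted from the separated molecules, by 9.0 kcal/mol. And what remains once that term is taken away? Next comes a barrier of 30.0 kcal/mol at B3LYP/def2-SVP//B3LYP-D3(BJ)/def2-SVP in the gas phase, in electronic energy, above the separated molecules. Its companion is a -16.6 kcal/mol reaction energy at B3LYP/def2-SVP//B3LYP-D3(BJ)/def2-SVP in the gas phase, in electronic energy, between the separate, relaxed molecules of the two sides.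

What does another basis set bring? A further single point yields a barrier of 29.2 kcal/mol at B3LYP/6-31G(d)//B3LYP-D3(BJ)/def2-SVP in the gas phase, in electronic energy, above the separated molecules. Beside it stands a -16.7 kcal/mol reaction energy at B3LYP/6-31G(d)//B3LYP-D3(BJ)/def2-SVP in the gas phase, in electronic energy, between the separate, relaxed molecules of the two sides. Against the level of the optimisation, in electronic energy in the gas phase, the change from B3LYP-D3(BJ)/def2-SVP to B3LYP/6-31G(d)//B3LYP-D3(BJ)/def2-SVP raises the barrier, counted from the separated molecules, by 8.2 kcal/mol.

And what of a level built on another functional? This single point yields a barrier of 24.1 kcal/mol at ωB97X-D/def2-SVP//B3LYP-D3(BJ)/def2-SVP in the gas phase, in electronic energy, above the separated molecules. Its companion is a -31.2 kcal/mol reaction energy at ωB97X-D/def2-SVP//B3LYP-D3(BJ)/def2-SVP in the gas phase, in electronic energy, between the separate, relaxed molecules of the two sides. Against the level of the optimisation, in electronic energy in the gas phase, the change from B3LYP-D3(BJ)/def2-SVP to ωB97X-D/def2-SVP//B3LYP-D3(BJ)/def2-SVP raises the barrier, counted from the separated molecules, by 3.1 kcal/mol.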